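`CC(=O)O[C:1]([CH:8]=[CH2:9])=[CH2:5].O=C1OC[CH:7]=[CH:6]1`

The bonds change within a ring of six atoms, C1, C5, C6, C7, C9 and C8, and the transition state has the exo shape. The diene `CC(=O)O[C:1]([CH:8]=[CH2:9])=[CH2:5]` carries an acetoxy group on C1, which stands between the methylene end C5 and the vinyl unit of C8 and C9. Its partner `O=C1OC[CH:7]=[CH:6]1` is a five-membered unsaturated lactone that offers the double bond between C6 and C7, with C6 next to the carbonyl carbon. Two bonds form, C9-C7 and C5-C6. C9-C8, C1-C5 and C7-C6 each drop to a single bond, while C8-C1 rises to a double bond. The result is `CC(=O)O[C:1]1=[CH:8][CH2:9][C@H:7]2COC(=O)[C@H:6]2[CH2:5]1`, in which a new cyclohexene ring shares C6 and C7 with the lactone ring.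

How high does this one saddle point lie, and how does the answer depend on where the count starts and on the level at which the energy is evaluated? A convention comes before any figure: energies are given in electronic energy at ωB97M-V/def2-TZVP//B3LYP-D3(BJ)/def2-SVP in the gas phase, unless something else is named, and a barrier is counted from the separated molecules.

Within that convention the calculation gives a barrier of 18.0 kcal/mol in electronic energy above the separated molecules at ωB97M-V/def2-TZVP//B3LYP-D3(BJ)/def2-SVP in the gas phase. The two partners can also meet in a complex ahead of the saddle point, and that complex is a second starting point. The same saddle point then shows a barrier of 25.4 kcal/mol in electronic energy above the complex of the two partners at ωB97M-V/def2-TZVP//B3LYP-D3(BJ)/def2-SVP in the gas phase. The distance between the two zeros is available at the level of the geometry as well: counted from the complex of the two partners the barrier in electronic energy at B3LYP-D3(BJ)/def2-SVP in the gas phase is 8.3 kcal/mol higher than counted from the separated molecules. Keep basis-set superposition in mind: with a double-zeta basis, partners that sit close use each other's basis functions, so the complex and the saddle point both come out a few kcal/mol too low relative to the separated molecules.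

What do other levels make of the same structures? Computed throughout on the geometries optimised at B3LYP-D3(BJ)/def2-SVP, the saddle point's and those of the minima on both sides, the barrier in electronic energy above the separated molecules in the gas phase comes to 12.3 kcal/mol at B3LYP-D3(BJ)/def2-SVP, 11.0 kcal/mol at PBE0-D3(BJ)/def2-SVP, 13.2 kcal/mol at PBE0-D3(BJ)/def2-TZVP, 17.7 kcal/mol at ωB97X-D/6-311+G(d,p) and 18.0 kcal/mol at ωB97M-V/def2-TZVP. Against the geometry's own level, going from B3LYP-D3(BJ)/def2-SVP to PBE0-D3(BJ)/def2-SVP//B3LYP-D3(BJ)/def2-SVP, in electronic energy in the gas phase, lowers the barrier, counted from the separated molecules, by 1.4 kcal/mol. With the triple-zeta basis, going from B3LYP-D3(BJ)/def2-SVP to PBE0-D3(BJ)/def2-TZVP//B3LYP-D3(BJ)/def2-SVP, in electronic energy in the gas phase, moves the barrier, counted from the separated molecules, by 0.9 kcal/mol, which counts as about the same. For the range-separated functional in the Pople basis, going from B3LYP-D3(BJ)/def2-SVP to ωB97X-D/6-311+G(d,p)//B3LYP-D3(BJ)/def2-SVP, in electronic energy in the gas phase, raises the barrier, counted from the separated molecules, by 5.4 kcal/mol.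

There remains the medium, treated by two continuum models for each of two solvents. For acetonitrile, going from the gas phase to a conductor-like polarizable continuum model of acetonitrile at B3LYP-D3(BJ)/def2-SVP, in electronic energy, moves the barrier, counted from the separated molecules, by 0.6 kcal/mol, which counts as about the same, and going from the gas phase to the SMD (solvation model based on density) continuum model of acetonitrile at B3LYP-D3(BJ)/def2-SVP, in electronic energy, moves the barrier, counted from the separated molecules, by 0.3 kcal/mol, which counts as about the same. For toluene, going from the gas phase to a conductor-like polarizable continuum model of toluene at B3LYP-D3(BJ)/def2-SVP, in electronic energy, moves the barrier, counted from the separated molecules, by 0.3 kcal/mol, which counts as about the same, and going from the gas phase to the SMD (solvation model based on density) continuum model of toluene at B3LYP-D3(BJ)/def2-SVP, in electronic energy, moves the barrier, counted from the separated molecules, by 0.4 kcal/mol, which counts as about the same.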